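`C[C:7](=O)[O:1]/[CH:3]=[N:9]/c1ccccc1>>C[C:7](=O)[N:9](c1ccccc1)[CH:3]=[O:1]`

`COC(=O)c1ccc(/[N:9]=[CH:3]/[O:1][C:7](C)=O)cc1>>COC(=O)c1ccc([N:9]([CH:3]=[O:1])[C:7](C)=O)cc1`

The two reactions shown share their class: either one, taken from left to right as drawn, is a Mumm rearrangement.

Both reactions share the same four labelled atoms, O1, C3, N9 and C7, and the same acetyl group, whose carbonyl carbon is C7. On the left-hand side of the phenyl member and of the 4-(methoxycarbonyl)phenyl member alike, the acetyl group is bonded through C7 to O1. O1 is bonded to C3, which carries one hydrogen, and C3 is double-bonded to N9, which carries the aromatic ring. On the right-hand side, N9 has three carbon neighbours: the aromatic ring, C7 of the acetyl group, and C3, now a formyl carbon with O1 as its carbonyl oxygen.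

Between the two sides, N9-C7 forms and O1-C7 breaks. C3-O1 rises to a double bond, and C3-N9 drops to a single bond.

The one group that is changed is the aromatic ring on N9. In the phenyl member the ring is plain, and in the 4-(methoxycarbonyl)phenyl member it carries a methoxycarbonyl group. On each side of both reactions the ring stands directly on N9, an atom whose bonds change. The methoxycarbonyl group stands further off, on the ring carbon opposite the one bonded to N9.

Only the medium changes; the reaction energies stay electronic and at B3LYP-D3(BJ)/def2-SVP; right-hand side less left-hand side, taken between the reactant and the product, each at its lowest located minimum: that is either member's reaction energy; two reaction energies within 1.0 kcal/mol of each other are too close to call; otherwise the more negative one is named as the lower; the same structures, those optimised in the gas phase, are used in both media.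

The phenyl member's reaction energy in the gas phase amounts to -17.5 kcal/mol, the 4-(methoxycarbonyl)phenyl member's to -11.5 kcal/mol, so that the phenyl member lies 6.0 kcal/mol lower.

The phenyl member has a reaction energy of -19.4 kcal/mol in a conductor-like polarizable continuum model of acetonitrile, the 4-(methoxycarbonyl)phenyl member one of -11.9 kcal/mol; the two differ by 7.5 kcal/mol, with the phenyl member the lower.

Run the 4-(methoxycarbonyl)phenyl member's reaction forwards and the phenyl member's backwards, on paper: the energy of that exchange is the 4-(methoxycarbonyl)phenyl member's reaction energy less the phenyl member's.

The phenyl member's reaction energy shifts by -1.9 kcal/mol between the gas phase and the conductor-like model of acetonitrile; the 4-(methoxycarbonyl)phenyl member's shifts by -0.4 kcal/mol; the difference reads +6.0 kcal/mol in the gas phase and +7.5 kcal/mol in the conductor-like model of acetonitrile and so changes by 1.5 kcal/mol.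

In this class, where 136 pairs of 109 reactions are counted, a pair's difference changes by a median of 0.7 kcal/mol, against 0.9 kcal/mol for a reaction energy alone, both as sizes; in eight pairs out of ten the change is 1.2 kcal/mol or less; a lower member can be named in the gas phase in 96 pairs: in the conductor-like model of acetonitrile the same member is lower in 92, the other in none, and the call is too close in 4; that count includes this pair.

For a pair of the class that was not counted, estimate the difference in the conductor-like model of acetonitrile by the one in the gas phase; eight times out of ten the two lie within 1.2 kcal/mol; the lower member stays the lower in 92 of 96 pairs that can be ranked; the 0.7 kcal/mol of a difference compares with 0.9 kcal/mol for a reaction energy on its own: larger, though not double; the accuracy of the continuum model is not what these counts test.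

This pair: a change of 1.5 kcal/mol in the difference, outside the 1.2 kcal/mol that covers eight pairs in ten; in the gas phase as in the conductor-like model of acetonitrile, the lower reaction energy belongs to the phenyl member.

How often such an estimate holds was counted on some computed cases of the class; for further cases it may hold less often.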